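In `F[C@:5]1(CC2CCC2)[N:2]=[N:3]1>>F[C:5]CC1CCC1.[N:2]#[N:3]`, the bonds to be broken are C5-N2 and C5-N3, and the drawing has no new bond between atoms that were apart.

The step drawn here, read from left to right, is a loss of dinitrogen from a diazirine to a carbene.

What is the molecule on the left? `F[C:5]1(CC2CCC2)[N:2]=[N:3]1` holds a three-membered ring of C5, N2 and N3, in which N2-N3 is drawn as a double bond.

What sits at the reacting atoms? C5 carries a fluorine atom and a methylene group, and the methylene group leads to a cyclobutane ring. C5 bears no hydrogen. N2 and N3 carry nothing beyond their ring bonds: no hydrogen and no substituent.

What stands on the right? Two separate molecules stand there, where one stood on the left. `[N:2]#[N:3]` is dinitrogen, made of N2 and N3 alone, with N2-N3 drawn as a triple bond. `F[C:5]CC1CCC1` is the carbene, and its C5 has two bonds where the C5 of the diazirine had four.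

The two reaction energies told here are taken between the separate, relaxed molecules of the two sides, as the product side's energy less the reactant side's; throughout this class one molecule becomes two; the geometries, the harmonic frequencies and the energies all come from one level, B3LYP-D3(BJ)/def2-SVP in the gas phase. This step's reaction energy is 14.3 kcal/mol in electronic energy and 9.8 kcal/mol with zero-point energy: a correction of -4.5 kcal/mol. The correction is a change in zero-point energy, the energy that every vibration keeps even at absolute zero: two molecules made from one have fewer vibrations together than the one had. Whatever the class, over 8,144 computed steps in which one molecule becomes two, the largest with 24 non-hydrogen atoms, the correction has a median of -3.8 kcal/mol, and four in five lie between -5.0 kcal/mol and -2.4 kcal/mol; where no class is known, take 3.8 kcal/mol off the electronic reaction energy and keep a margin of 1.4 kcal/mol. In this one class 107 steps are counted: median correction -4.1 kcal/mol, four fifths of them between -4.4 kcal/mol and -3.2 kcal/mol; the step told here stands under that range. To estimate the reaction energy with zero-point energy of a further step of this class, take 4.1 kcal/mol off its electronic reaction energy and allow 0.9 kcal/mol, that range's farthest reach from its median; such a margin covers the correction alone and says nothing of how accurate either reaction energy is. Here the rule by the count of molecules yields 10.5 kcal/mol and the calculation 9.8 kcal/mol: a gap of 0.7 kcal/mol, inside that rule's margin of 1.4 kcal/mol. By the class's median, 14.3 kcal/mol less 4.1 kcal/mol, the estimate for this step is 10.2 kcal/mol: a gap of 0.4 kcal/mol to the computed 9.8 kcal/mol, inside the class's margin of 0.9 kcal/mol; on this step the class's rule is the closer of the two; since the class's margin is the longer side of the class's range, a step beyond the end nearer the median can still lie inside that margin. On the same geometries the more reliable ωB97M-V/def2-TZVP gives this step an electronic reaction energy of +8.1 kcal/mol.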